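An imine carbon and an aldehyde carbon sit next to each other in one reactant, and a methyl group and an amino group sit on the two ends of a carbon-carbon double bond in the other: `[H]/N=[CH:4]\[CH:6]=O.C/[CH:5]=[CH:8]\N>>[H]/N=[CH:4]\[C@@H:5](C)[C@@H:8](N)[CH:6]=O`. Two carbon-carbon bonds form, a carbon-carbon bond breaks and a carbon-carbon double bond becomes a single bond: this step and the other members of its class, steps that start from two molecules, taken from a public data set and computed anew, share this pattern of bonds. For the class it counts which bonds change and which of them share an atom, nothing else in the molecules; no member has more than 10 non-hydrogen atoms. In `[H]/N=[CH:4]\[CH:6]=O`, C4 is the imine carbon, double-bonded to a nitrogen that bears a hydrogen, and C6 is the aldehyde carbon, double-bonded to oxygen; each carries one hydrogen, and a single bond joins the two carbons. The other reactant, `C/[CH:5]=[CH:8]\N`, is an enamine: C5 bears the methyl group and one hydrogen, C8 bears the amino group and one hydrogen, and the double bond lies between them. In the step, C6-C4 breaks. C5-C4 forms between the imine carbon and the methyl-bearing carbon, C8-C6 forms between the aldehyde carbon and the amino-bearing carbon, and C8-C5 drops to a single bond. At the saddle point the reacting atoms C4, C5, C8 and C6 form a ring of four atoms. In the product, `[H]/N=[CH:4]\[C@@H:5](C)[C@@H:8](N)[CH:6]=O`, C5 and C8 stand between C4 and C6 in an open chain, and both are now stereocentres: C5 bears the methyl group and the imine carbon, C8 the amino group and the aldehyde carbon. The two barriers told here count from the separated molecules; in this class two molecules meet at the saddle point; all at B3LYP-D3(BJ)/def2-SVP, geometries and harmonic frequencies too, as ideal gases at 298.15 K and 1 atm each. To reach a free energy of activation the electronic barrier is corrected for zero-point energy, for thermal enthalpy and, through minus the temperature times its change, for entropy. This step's barrier: 57.6 kcal/mol in electronic energy, 70.9 kcal/mol in free energy; the correction is +13.3 kcal/mol. At the saddle point the two partners travel and tumble as one body; the free motion that is lost shows in the entropy term, +13.4 kcal/mol by itself. 186 of this class's steps give a median correction of +13.8 kcal/mol; their middle four fifths span +12.2 kcal/mol to +15.2 kcal/mol; the step told here lies inside that range. On a further step of the class add 13.8 kcal/mol to the electronic barrier and keep a margin of 1.6 kcal/mol: that held in at least four of five counted steps. The rule's answer for this step is 71.4 kcal/mol, the calculated barrier 70.9 kcal/mol; they part by 0.5 kcal/mol: inside the margin.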